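Read as drawn, the nitro member of this pair is `[CH:6]#[N+:8][CH2-:9].C[C:5](C)=[CH:2][N+](=O)[O-]>>C[C:5]1(C)[CH:6]=[N:8][CH2:9][C@H:2]1[N+](=O)[O-]`. The partner `[CH:6]#[N+:8][CH2-:9]` offers two carbon ends, C6 and C9, on either side of N8. On the other partner, `C[C:5](C)=[CH:2][N+](=O)[O-]`, C5 carries two methyl groups, and C2 carries one hydrogen and the nitro group. Two bonds form, C6-C5 and C9-C2, while C5-C2 drops to a single bond and C6-N8 drops from a triple to a double bond. The product `CC1(C)C=NC[C@H]1[N+](=O)[O-]` holds a five-membered ring.

The trifluoromethyl member, `[CH:6]#[N+:8][CH2-:9].C[C:5](C)=[CH:2]C(F)(F)F>>C[C:5]1(C)[CH:6]=[N:8][CH2:9][C@@H:2]1C(F)(F)F`, differs in one group: its alkene `C[C:5](C)=[CH:2]C(F)(F)F` has the trifluoromethyl group on C2, where the other alkene has the nitro group. The change sits directly on an atom that gains a bond, and next to C5, whose two methyl groups stay the same in both members.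

The forecaster reasoned that this addition would depend on the empty orbital of the alkene. It reasoned that the nitro group would pull that orbital down through conjugation with the double bond. The forecaster expected the trifluoromethyl group to withdraw inductively alone, with no conjugation to the double bond. The forecaster expected the nitro member to have the lower barrier and guessed a definite size for the gap.

What follows is electronic energy at ωB97M-V/def2-TZVP on geometries from B3LYP-D3(BJ)/def2-SVP in the gas phase, with each barrier counted from the separated molecules, wherever nothing else is named. The blind forecast that the nitro member would have the lower barrier holds: the barrier in electronic energy above the separated molecules at ωB97M-V/def2-TZVP//B3LYP-D3(BJ)/def2-SVP in the gas phase for the nitro member, 3.3 kcal/mol, is lower than that for the trifluoromethyl member, 5.8 kcal/mol. On the size of the gap, the blind forecast of 6.0 kcal/mol for the gap by which the nitro member would lie below the other, both barriers taken in electronic energy above the separated molecules at ωB97M-V/def2-TZVP//B3LYP-D3(BJ)/def2-SVP in the gas phase, came out 3.5 kcal/mol too large. In the calculation, the barrier in electronic energy above the separated molecules at ωB97M-V/def2-TZVP//B3LYP-D3(BJ)/def2-SVP in the gas phase of the nitro member lies 2.5 kcal/mol below that of the trifluoromethyl member.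

What do the two transition states look like? By bond order is meant the Wiberg bond order in the IAO basis, by charge the IAO charge, at B3LYP-D3(BJ)/def2-SVP. The transition state is early in both members. In the optimised structures, at the atom that bears the changed group, C9-C2 at the transition state of the trifluoromethyl member, 2.56 Å, is shorter than that bond at the transition state of the nitro member, 2.74 Å. At C5, the carbon with the two methyl groups, C6-C5 at the transition state of the nitro member, 2.21 Å, is shorter than that bond at the transition state of the trifluoromethyl member, 2.34 Å. Inside the nitro member, C6-C5 at the transition state of the nitro member, 2.21 Å, is shorter than C9-C2, 2.74 Å, and at the transition state of the nitro member, C6-C5 is further along than C9-C2. The trifluoromethyl member has its own pair of distances: C9-C2 at the transition state of the trifluoromethyl member, 2.56 Å, is longer than C6-C5, 2.34 Å.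

Charges on the reacting carbons come next. On the carbon that bears the changed group, the charge on C2 at the transition state of the nitro member, -0.19 e, is more positive than that at the transition state of the trifluoromethyl member, -0.28 e. At C6, the carbon that meets C5, the charge on C6 at the transition state of the nitro member, -0.08 e, is more positive than that at the transition state of the trifluoromethyl member, -0.11 e. For the two remaining reacting carbons, the two members are about the same in the charge on C9 and the charge on C5, all at the transition state. Over the whole step, the reaction energy in electronic energy between the separate, relaxed molecules of the two sides at ωB97M-V/def2-TZVP//B3LYP-D3(BJ)/def2-SVP in the gas phase for the trifluoromethyl member, -76.1 kcal/mol, and that for the nitro member, -75.7 kcal/mol, are about the same.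

Does the barrier go along with the C6-C5 distance at the transition state in this pair?

In this pair the lower barrier in electronic energy above the separated molecules at ωB97M-V/def2-TZVP//B3LYP-D3(BJ)/def2-SVP in the gas phase goes with the shorter C6-C5 distance at the transition state.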